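Right, the drawing first: `C/[CH:6]=[N+:8](/C)[O-:5].C[C:7](CO)=[CH2:2]>>C[C@@H:6]1[N:8](C)[O:5][C@:7](C)(CO)[CH2:2]1`

I take the left-hand molecule. C6 carries a methyl group and one hydrogen, and it is double-bonded to N8. N8 carries a second methyl group and a formal positive charge. O5 is bonded to N8 and has a formal negative charge. So three atoms in a row, C6, N8 and O5, are the reacting part of this molecule.

Now the right-hand molecule. C2 is a bare methylene end. C7 is its neighbour across the double bond, and C7 carries a methyl group and a hydroxymethyl group. So one alkene carbon has two substituents and the other has none.

As drawn, from left to right, this step is a 1,3-dipolar cycloaddition of a nitrone to an alkene.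

I read the labels across the arrow. C6-C2 forms. O5-C7 forms. C6-N8 drops to a single bond. C2-C7 drops to a single bond. That leaves N8 neutral and O5 neutral, with N8 still holding its methyl group.

The product as drawn has a five-membered ring. Going round it I meet C6, C2, C7, O5 and N8, and then I am back at C6. C6 keeps its methyl group. C7 keeps both of its groups, so C7 is now a ring carbon with no hydrogen. The transition state in this calculation is the endo one, with the methyl group on the alkene as the reference.

That is the map. Now I need energies and bond orders, and I fix their terms once. What follows is electronic energy at B3LYP-D3(BJ)/def2-SVP in the gas phase, with each barrier counted from the complex of the two partners, wherever nothing else is named. Bond orders are Wiberg bond orders in the IAO basis.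

To begin, I watch two atom pairs: C6 with C2, and O5 with C7. 2% into the stretch of the path in which the bonds change, the electronic energy at B3LYP-D3(BJ)/def2-SVP in the gas phase stands at 9.8 kcal/mol above the complex of the two partners; C6-C2 is 2.69 Å long (bond order 0.06), O5-C7 is 2.60 Å long (0.05).

Along the path the bonds change in one stage.

Where does the transition state lie? The transition state comes at 45% of the stretch of the path in which the bonds change.

How far have the two forming bonds come at that point? Early or late is judged here by the bond orders: on average the two forming bonds have come 38% of their way at the transition state (early under 40%, late over 60%), which makes it early; the place on the way, in per cent of the stretch, is a second measure.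

How high is it? The climb comes out as a barrier of 21.0 kcal/mol in electronic energy above the complex of the two partners at B3LYP-D3(BJ)/def2-SVP in the gas phase. Beside it stands a barrier of 23.4 kcal/mol in electronic energy above the complex of the two partners at ωB97M-V/def2-TZVP//B3LYP-D3(BJ)/def2-SVP in the gas phase.

I go back to C6-C2 and O5-C7, at the next point I want. 49% into the stretch of the path in which the bonds change, the electronic energy at B3LYP-D3(BJ)/def2-SVP in the gas phase stands at 20.8 kcal/mol above the complex of the two partners; C6-C2 is 2.08 Å long (bond order 0.48), O5-C7 is 2.17 Å long (0.34).

The path goes on beyond the point at 49% of that stretch: the energy there is still 36.3 kcal/mol above the minimum at the product end of the path. The step has a reaction energy of -15.5 kcal/mol in electronic energy between the minima at the two ends of the path at B3LYP-D3(BJ)/def2-SVP in the gas phase.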